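Read from the structures in `C[c:1]1[n:5][n:4](-c2cccc(OC(F)(F)F)c2)[c:2](=O)[o:3]1>>C[C:1]#[N+:5][N-:4]c1cccc(OC(F)(F)F)c1.O=[C:2]=[O:3]`, a methyl group sits on C1 and a phenyl ring sits on N4, and that ring carries a trifluoromethoxy group meta to its point of attachment to N4. As drawn, from left to right, this step is a loss of carbon dioxide from a 1,3,4-oxadiazol-2(3H)-one to a nitrile imine.

The reactant is a single five-membered ring of two carbons, two nitrogens and one oxygen, with the substituted phenyl ring attached to it. Within the ring, C1 bears the methyl group and is linked to N5 and to O3. N4 bears the aryl ring and is linked to N5 and to C2. C2 is the carbonyl carbon: it carries an exocyclic oxygen without a label and is linked to O3 as well. N5 and O3 bear no substituent, and each has two ring neighbours. O3 stands between the two ring carbons, C1 and C2.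

Two ring bonds break in this step, C1-O3 and N4-C2, and no bond forms. The ring thus comes apart into two molecules. C2, O3 and the exocyclic oxygen make up carbon dioxide, in which C2-O3 rises to a double bond. In the other molecule, C1-N5 rises to a triple bond, N5 bears a formal positive charge and N4 a formal negative charge. The methyl group, the aryl ring and the trifluoromethoxy group keep every drawn bond.

Gas phase, electronic energies, barriers from the reactant at its lowest located minimum; the geometries come from B3LYP-D3(BJ)/def2-SVP. From B3LYP/def2-SVP to B3LYP-D3(BJ)/def2-SVP this step's barrier goes from 53.6 kcal/mol to 53.8 kcal/mol: by +0.2 kcal/mol. Among the 54 steps of its class computed alike the median move is +0.1 kcal/mol; between -0.1 kcal/mol and +0.2 kcal/mol lie eight of ten: this step lies at the upper edge of that span. A small median move, +0.1 kcal/mol: what counts on a next step of this class computed alike is the allowance, 0.2 kcal/mol around the barrier at B3LYP/def2-SVP with the median added: it held in eight of ten or more of these steps. For this step too the sum came within the allowance: 53.7 kcal/mol, 0.1 kcal/mol from its barrier at B3LYP-D3(BJ)/def2-SVP; without the median added the miss is 0.2 kcal/mol; this step is itself among the 54 steps counted.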